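`CC(C)[C:9]#[N+:8][O-:4].C/[CH:1]=[CH:3]/Br`

Question: with C9-C1 and O4-C3 to be made in `CC(C)[C:9]#[N+:8][O-:4].C/[CH:1]=[CH:3]/Br>>CC(C)[C:9]1=[N:8][O:4][C@H:3](Br)[C@H:1]1C`, what else changes at the reacting atoms, and how high is the barrier of this step?

As drawn, from left to right, this step is a 1,3-dipolar cycloaddition of a nitrile oxide to an alkene.

The nitrile oxide is `CC(C)[C:9]#[N+:8][O-:4]`. Its reacting chain runs C9, N8, O4: C9 carries an isopropyl group and is triple-bonded to N8, N8 carries a formal positive charge, and O4, singly bonded to N8, carries a formal negative charge. The alkene is `C/[CH:1]=[CH:3]/Br`. C1 bears a methyl group and one hydrogen, C3 bears a bromine atom and one hydrogen, and the methyl group and the bromine are drawn trans across the C1-C3 double bond. Neither alkene carbon carries a formal charge.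

The carbon end of the chain, C9, is joined to C1, and the oxygen end, O4, is joined to C3, the carbon that bears the bromine. Two bonds form, C9-C1 and O4-C3, and no bond breaks outright. C9-N8 drops to a double bond. C1-C3 drops to a single bond. N8-O4 is drawn as a single bond on both sides of the arrow. At the saddle point the reacting atoms C9, N8, O4, C3 and C1 form a ring of five atoms.

The product, `CC(C)[C:9]1=[N:8][O:4][C@H:3](Br)[C@H:1]1C`, has a new five-membered ring that holds the carbon-nitrogen double bond and an oxygen-carbon link at C3, and it carries no formal charge. C1 and C3 are drawn as stereocentres, C1 with its methyl group and C3 with its bromine.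

Gas phase, electronic energies, barriers from the separated molecules; the geometries come from B3LYP-D3(BJ)/def2-SVP. The barrier of this step: 10.6 kcal/mol at B3LYP-D3(BJ)/def2-SVP; 13.2 kcal/mol at B3LYP-D3(BJ)/def2-TZVP; the move, +2.6 kcal/mol. Over 1,453 steps of the class, computed alike, that change has a median of +2.9 kcal/mol; its middle eight tenths run from +2.1 kcal/mol to +4.0 kcal/mol: this step lies inside that span. What to allow for on a next step of this class computed alike: 1.1 kcal/mol around the barrier at B3LYP-D3(BJ)/def2-SVP with the class's median added, as in eight of ten or more of these steps. Tried on this step: 13.5 kcal/mol expected, 13.2 kcal/mol found at B3LYP-D3(BJ)/def2-TZVP: off by 0.3 kcal/mol, inside the allowance.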